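`[cH:11]1ccc[c:1]([F:6])[c:3]1-[n:7]1[c:2]([C:10]2=[C:9](C)Nc3n([C@@H]2c2cc(Cl)c(cc2)Cl)ncc3)[n:8]c[n:5]1`

How high is the barrier to turning the fluorophenyl ring about N7-C3 in this molecule? The answer starts from the drawing: `[cH:11]1ccc[c:1]([F:6])[c:3]1-[n:7]1[c:2]([C:10]2=[C:9](C)Nc3n([C@@H]2c2cc(Cl)c(cc2)Cl)ncc3)[n:8]c[n:5]1`

The origin of the coordinates and energies is OrbMol v2 (a neural network potential). The moving part is N7-C3, which joins the triazole ring to the fluorophenyl ring. The step is a rotation around the bond between two aromatic rings, by way of the flat form. C2 of the triazole ring is bonded to C10, an alkene carbon in a ring fused to a pyrazole, and that ring also holds a methyl group on C9 and a dichlorophenyl group. Around N7-C3, C1 bears a fluorine, C11 bears a hydrogen, C2 bears an alkene or imine carbon and N5 is bare. Going through the plane brings C2 past C11 and N5 past C1.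

The forecaster reasoned that the rings had to stand strongly twisted at the start, because the large substituent on C2 could not share a plane with either ortho position. Conjugation between the rings seemed too weak to overcome this crowding, yet some overlap remained and fluorine is small, so the forecaster stopped short of a right angle. At the transition state, H11 was pictured pressed against C2 and C10, the milder of the possible pairings, while the fluorine met the lone pair on N5 with electrostatic repulsion. The forecaster then let the ring bearing C10 twist further and the angles at N7 and C3 splay outward, and judged that this relaxation would absorb much of the strain. Regained conjugation was taken to repay a little energy. The barrier was therefore forecast as moderate, above that of a simple pair of ortho methyl groups yet far from a locked axis, though the methyl comparison was mistaken, since such a pair in a biphenyl gives a barrier well above the forecaster's figure.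

The calculation followed the same turn. The potential was built to copy ωB97M-V in def2-TZVPD. The geometry comes first. The twist of one ring against the other goes from about 65° at the start to 3° at the saddle and to about 60° at the end. For the twist at the start the forecast stood at 62°, about 3° too narrow. At the saddle point the torsion angle C2-N7-C3-C1 comes to 175°. Where C2 passes C11, C10···H11 closes to 2.33 Å at the saddle. Where N5 passes C1, the nearest approach is N5···F6 at 2.57 Å. At the start N7-C3 is 1.42 Å, at the saddle point 1.43 Å, at the end 1.42 Å. The angle N7-C3-C11 keeps the value 121° from start to end. A turn about C10-C2 comes with the motion. The energy comes next. Numbers mean gas-phase electronic energy, measured from the starting minimum. The passage costs a barrier of 7.9 kcal/mol. The path started from one starting conformer. For the barrier the guess came to 7.0 kcal/mol, 0.9 kcal/mol too low. The end minus the start comes to 0.7 kcal/mol, and the two count as level. Only this passage was computed, not the one that brings C2 past C1.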